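How close can a forecast made from the structures alone come to the barrier and the saddle point of this reaction?

Let us take it patiently, and begin with what the forecaster could see: the drawn reaction, `COC(=O)[C:4](=[CH2:3])/[CH:2]=[CH:9]/COC/[CH:7]=[CH:6]/C>>COC(=O)[C:4]1=[CH:2][C@@H:9]2COC[C@@H:7]2[C@@H:6](C)[CH2:3]1`, along with the bonds that change, the level and the medium. It saw no number of the calculation.

The step drawn here, read from left to right, is an intramolecular Diels-Alder reaction.

Read the reactant along its chain. The ester group stands on C4. C3-C4 and C2-C9 are drawn double, and C4-C2 is the single bond between them, so these four carbons make up the diene. C6-C7 is a separate double bond, with a methyl group on C6. A tether of methylene, oxygen and methylene links C9 to C7. Two bonds form, C3-C6 and C9-C7. C4-C2 rises to a double bond, while C3-C4, C2-C9 and C6-C7 each drop to a single bond. The product holds a six-membered carbon ring fused to a five-membered ring with one oxygen.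

From these structures the forecaster reasoned that the ester group would deplete the diene of electron density. It reasoned that the methyl group on C6 and the methylene on C7 would add little polarization to lower the barrier. The forecaster expected the tether to give the main help by bringing the reacting ends together. It judged that an unactivated internal alkene should still be hard to bring to reaction.

On the geometry, the forecaster expected C9-C7 to be the shorter forming bond; it reasoned that the short tether would pull those two carbons close. The forecaster expected C3-C6 to stay the longer one; it reasoned that the methyl group would add a cost and that the tether would give no help there. Both forming bonds should remain short of their final length, and the pi systems should be only partly disrupted. The forecaster concluded that the transition state would be central.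

Now to the calculation. For the energies that come next, the level is ωB97M-V/def2-TZVP//B3LYP-D3(BJ)/def2-SVP in the gas phase and the energies are given in free energy (harmonic, 1 M), unless something else is named; a barrier is counted from the reactant at its lowest located minimum. The drawn step comes with a -35.1 kcal/mol reaction energy in free energy (harmonic, 1 M) between the separate, relaxed molecules of the two sides at ωB97M-V/def2-TZVP//B3LYP-D3(BJ)/def2-SVP in the gas phase. For the climb to the saddle point, keeping the structures of the saddle point and of the minima on both sides as B3LYP-D3(BJ)/def2-SVP gave them, the barrier in free energy (harmonic, 1 M) above the reactant at its lowest located minimum in the gas phase is 23.8 kcal/mol at B3LYP-D3(BJ)/def2-SVP, 22.1 kcal/mol at PBE0-D3(BJ)/def2-SVP, 22.7 kcal/mol at PBE0-D3(BJ)/def2-TZVP, 28.9 kcal/mol at ωB97X-D/def2-TZVP and 28.0 kcal/mol at ωB97M-V/def2-TZVP. The blind forecast of 29.0 kcal/mol for the barrier in free energy (harmonic, 1 M) above the reactant at its lowest located minimum at ωB97M-V/def2-TZVP//B3LYP-D3(BJ)/def2-SVP in the gas phase came out 1.0 kcal/mol too high, which counts as a hit.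

The forming bonds come next. The optimised saddle point has a C3-C6 distance of 2.21 Å at the transition state. The forecast of 2.45 Å for C3-C6 came out 0.24 Å too long. Its other forming bond comes with a C9-C7 distance of 2.36 Å. The forecast of 2.15 Å for C9-C7 came out 0.21 Å too short. For comparison, the finished bonds show a C3-C6 distance of 1.53 Å at the product end of the path and a C9-C7 distance of 1.55 Å.

Distances are one measure, and electrons give another. The charges are IAO charges and the bond orders are of Wiberg's kind, in the IAO basis, at B3LYP-D3(BJ)/def2-SVP. The two forming bonds carry a bond order of 0.37 for C3-C6 at the transition state and a bond order of 0.27 for C9-C7. Within the diene, the saddle point has a bond order of 1.30 for C4-C2, a bond order of 1.45 for C3-C4 and a bond order of 1.55 for C2-C9. The alkene carries a bond order of 1.51 for C6-C7. C3-C6 stands at 37% of its change in bond order, and C9-C7 stands at 28% of its change in bond order. On average the two forming bonds stand at 32% of their change in bond order. Along the path the bonds change in one stage. The blind forecast that the transition state would be central does not hold: the saddle point is early.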